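When the group on the carbon next to the aldehyde carbon changes in the ring-forming addition of an aldehyde to a brominated diene, how much does the barrier differ, and which other computed quantities can be set beside it, member by member?

The answer starts from the reaction as drawn for the fluoro member, `Br[C:2]([CH:5]=[CH2:6])=[CH2:4].FC[CH:3]=[O:9]>>FC[C@@H:3]1[CH2:4][C:2](Br)=[CH:5][CH2:6][O:9]1`. The diene is `[CH2:6]=[CH:5][C:2](=[CH2:4])Br` in all four members, and each partner is an aldehyde with one methylene carbon between the carbonyl carbon and the group that varies. Two bonds form. C4-C3 joins the terminal carbon on the bromine-bearing C2 to the aldehyde carbon, and C6-O9 joins the other end of the diene to the aldehyde oxygen. These new bonds close a ring of six atoms: C3, C4, C2, C5, C6 and O9. In the drawn product the bromine stays on C2, C2-C5 rises to a double bond, and C4-C2, C5-C6 and C3-O9 each drop to a single bond. Every atom of both molecules ends up in the product, `FC[C@@H]1CC(Br)=CCO1` in the case of the fluoro member.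

What differs between the members lies outside that ring. The diene and the carbonyl group are drawn alike throughout, and the atom labels of the reacting centres are the same in all four. The varied group stands on the methylene carbon joined to C3, so its first atom is two bonds from C3 and three bonds from O9. The fluoro member has the aldehyde `O=CCF`, with a fluorine atom directly on the methylene carbon. In the ethoxy member, `CCOCC=O`, an oxygen atom stands at that place and carries an ethyl chain. The methoxycarbonyloxy member, `COC(=O)OCC=O`, also has an oxygen atom there, and this oxygen leads on to a carbonyl carbon bearing a methoxy group. The 3-(trifluoromethyl)phenyl member, `O=CCc1cccc(C(F)(F)F)c1`, has a ring carbon at that place, with the trifluoromethyl group in the meta position of the benzene ring. By the atom bound to the methylene carbon, the members form three groups: fluorine for one, oxygen for two, carbon for one.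

How high are the barriers, then? For the energies that come next, the level is ωB97M-V/def2-TZVP//B3LYP-D3(BJ)/def2-SVP in the gas phase, the energies are given in electronic energy and a barrier is counted from the separated molecules, unless something else is named. Starting with the fluoro and ethoxy aldehydes, the barrier in electronic energy above the separated molecules at ωB97M-V/def2-TZVP//B3LYP-D3(BJ)/def2-SVP in the gas phase for the fluoro member, 21.3 kcal/mol, and that for the ethoxy member, 21.1 kcal/mol, are about the same. For the remaining two aldehydes, the barrier in electronic energy above the separated molecules at ωB97M-V/def2-TZVP//B3LYP-D3(BJ)/def2-SVP in the gas phase for the 3-(trifluoromethyl)phenyl member, 23.2 kcal/mol, and that for the methoxycarbonyloxy member, 22.3 kcal/mol, are about the same. The spread over all four comes out as a range of 2.1 kcal/mol between the lowest and the highest value of the barrier in electronic energy above the separated molecules at ωB97M-V/def2-TZVP//B3LYP-D3(BJ)/def2-SVP in the gas phase in the series.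

What do the reaction energies look like beside these barriers? For the fluoro aldehyde the calculation gives a reaction energy of -31.0 kcal/mol in electronic energy between the separate, relaxed molecules of the two sides at ωB97M-V/def2-TZVP//B3LYP-D3(BJ)/def2-SVP in the gas phase for the fluoro member. Next comes a reaction energy of -29.9 kcal/mol in electronic energy between the separate, relaxed molecules of the two sides at ωB97M-V/def2-TZVP//B3LYP-D3(BJ)/def2-SVP in the gas phase for the ethoxy member. Beside these stands a reaction energy of -30.2 kcal/mol in electronic energy between the separate, relaxed molecules of the two sides at ωB97M-V/def2-TZVP//B3LYP-D3(BJ)/def2-SVP in the gas phase for the 3-(trifluoromethyl)phenyl member. The fourth value is a reaction energy of -29.7 kcal/mol in electronic energy between the separate, relaxed molecules of the two sides at ωB97M-V/def2-TZVP//B3LYP-D3(BJ)/def2-SVP in the gas phase for the methoxycarbonyloxy member.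

How far apart are the reacting atoms at the saddle point? For the new carbon-carbon bond, in rising order of the length of C4-C3 at the transition state: the ethoxy member, 2.03 Å, and the fluoro member, 2.03 Å, and the methoxycarbonyloxy member, 2.04 Å, about the same; the 3-(trifluoromethyl)phenyl member, 2.08 Å. For the new carbon-oxygen bond, in rising order of the length of C6-O9 at the transition state: the 3-(trifluoromethyl)phenyl member, 2.01 Å; the ethoxy member, 2.05 Å, and the methoxycarbonyloxy member, 2.06 Å, and the fluoro member, 2.07 Å, about the same.

How far have these two bonds come by that point? The measure here is the bond order, and bond orders are Wiberg bond orders in the IAO basis and charges are IAO charges, at B3LYP-D3(BJ)/def2-SVP. In the first pair of aldehydes, the two forming bonds have made 40% of their change in bond order on average at the transition state of the fluoro member, and the two forming bonds have made 41% of their change in bond order on average at the transition state of the ethoxy member. In the second pair, the two forming bonds have made 41% of their change in bond order on average at the transition state of the 3-(trifluoromethyl)phenyl member, and the two forming bonds have made 41% of their change in bond order on average at the transition state of the methoxycarbonyloxy member. On the place of the saddle point along the path, the transition state is central in all four members.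

How evenly do the two bonds change? The optimised structures have a synchronicity of 0.83 at the transition state of the fluoro member and a synchronicity of 0.86 at the transition state of the ethoxy member. Alongside these stand a synchronicity of 0.89 at the transition state of the 3-(trifluoromethyl)phenyl member and a synchronicity of 0.84 at the transition state of the methoxycarbonyloxy member.

The remaining questions concern the two atoms of the carbonyl group. What charge does the aldehyde carbon carry in each member? The computed structures hold a charge of 0.16 e on C3 at the transition state of the fluoro member and a charge of 0.17 e on C3 at the transition state of the ethoxy member. Beside them stand a charge of 0.18 e on C3 at the transition state of the 3-(trifluoromethyl)phenyl member and a charge of 0.16 e on C3 at the transition state of the methoxycarbonyloxy member. And what charge does the aldehyde oxygen carry? Here the same structures hold a charge of -0.45 e on O9 at the transition state of the fluoro member and a charge of -0.45 e on O9 at the transition state of the ethoxy member, next to a charge of -0.44 e on O9 at the transition state of the 3-(trifluoromethyl)phenyl member and a charge of -0.45 e on O9 at the transition state of the methoxycarbonyloxy member.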